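Let us start with what stands on the board. One partner is `[CH2:4]=[N+:7]=[N-:1]`: a methylene end, C4, bonded to the central nitrogen N7, which carries the formal positive charge, and beyond it the terminal nitrogen N1 with the formal negative charge. The other partner is `CS(=O)(=O)[C:6](C)=[CH2:3]`. Its alkene runs between C3 and C6. C3 is a plain methylene carbon. C6 carries two groups, a methyl group and a methylsulfonyl group, the sulfur being attached directly to C6.

The product is `CS(=O)(=O)[C@:6]1(C)[N:1]=[N:7][CH2:4][CH2:3]1`. Reading across, we see two new bonds: C4-C3 forms and N1-C6 forms. The carbon end of the three-atom partner goes to the unsubstituted alkene carbon, and the terminal nitrogen goes to the carbon that bears both substituents. C3-C6 drops to a single bond, and C4-N7 drops to a single bond as well. In the product C6 has four different neighbours and is a stereocentre, and the formal charges on the nitrogens are gone. At the saddle point the reacting atoms C4, N7, N1, C6 and C3 form a ring of five atoms.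

The saddle point and the minima on both sides are optimised at B3LYP-D3(BJ)/def2-SVP, and we leave those structures untouched. Every other level is then a single point on them. What do we want to know? How high is the barrier at the geometry's own level? What does each of the other levels make of this same saddle point? And by how much does each differ from the geometry's own level?

Before any energy goes on the board we fix the convention: barriers are counted from the separated molecules; unless something else is named they are given in electronic energy, in the gas phase, at B3LYP-D3(BJ)/def2-SVP.

Now the barriers, one level after another: with the saddle point and the minima on both sides kept as optimised at B3LYP-D3(BJ)/def2-SVP, the barrier in electronic energy above the separated molecules in the gas phase comes to 7.6 kcal/mol at B3LYP-D3(BJ)/def2-SVP, 13.8 kcal/mol at B3LYP/6-31G(d), 12.7 kcal/mol at M06-2X/def2-TZVP, 9.2 kcal/mol at PBE0-D3(BJ)/def2-TZVP and 11.8 kcal/mol at ωB97M-V/def2-TZVP.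

The reaction energies get a corner of their own. The geometry's own level yields a -39.0 kcal/mol reaction energy in electronic energy between the separate, relaxed molecules of the two sides at B3LYP-D3(BJ)/def2-SVP in the gas phase. Next we write a -34.6 kcal/mol reaction energy in electronic energy between the separate, relaxed molecules of the two sides at B3LYP/6-31G(d)//B3LYP-D3(BJ)/def2-SVP in the gas phase. Below it stands a -38.5 kcal/mol reaction energy in electronic energy between the separate, relaxed molecules of the two sides at M06-2X/def2-TZVP//B3LYP-D3(BJ)/def2-SVP in the gas phase. Then comes a -42.3 kcal/mol reaction energy in electronic energy between the separate, relaxed molecules of the two sides at PBE0-D3(BJ)/def2-TZVP//B3LYP-D3(BJ)/def2-SVP in the gas phase. The final entry is a -41.9 kcal/mol reaction energy in electronic energy between the separate, relaxed molecules of the two sides at ωB97M-V/def2-TZVP//B3LYP-D3(BJ)/def2-SVP in the gas phase.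

That leaves the shifts in the barrier, in the same order of levels. Set against B3LYP-D3(BJ)/def2-SVP, B3LYP/6-31G(d)//B3LYP-D3(BJ)/def2-SVP raises the barrier, counted from the separated molecules, by 6.1 kcal/mol, both in electronic energy in the gas phase. Set against B3LYP-D3(BJ)/def2-SVP, M06-2X/def2-TZVP//B3LYP-D3(BJ)/def2-SVP raises the barrier, counted from the separated molecules, by 5.1 kcal/mol, both in electronic energy in the gas phase. Set against B3LYP-D3(BJ)/def2-SVP, PBE0-D3(BJ)/def2-TZVP//B3LYP-D3(BJ)/def2-SVP raises the barrier, counted from the separated molecules, by 1.6 kcal/mol, both in electronic energy in the gas phase. Set against B3LYP-D3(BJ)/def2-SVP, ωB97M-V/def2-TZVP//B3LYP-D3(BJ)/def2-SVP raises the barrier, counted from the separated molecules, by 4.2 kcal/mol, both in electronic energy in the gas phase.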